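`FC(F)(F)c1ccc(-[c:1]2[n:9][n:10][cH:11][n:4][n:3]2)cc1.C[C:2]#[CH:6]`

A phenyl ring with a trifluoromethyl group in the para position sits on C1 of the azine, and a hydrogen sits on C11, the carbon across the ring from it. On the alkyne, C2 bears a methyl group and C6 bears a hydrogen. The reaction as drawn is `FC(F)(F)c1ccc(-[c:1]2[n:9][n:10][cH:11][n:4][n:3]2)cc1.C[C:2]#[CH:6]>>C[C:2]1=[CH:6][C@@H:11]2[N:10]=[N:9][C@@:1]1(c1ccc(C(F)(F)F)cc1)[N:3]=[N:4]2`.

As drawn, from left to right, this step is a Diels-Alder reaction of an azine with an alkyne.

What neighbours do the two ring carbons have? The azine is a six-membered ring of four nitrogens and two carbons. C1 has N3 and N9 beside it, C11 has N4 and N10, and the nitrogens stand in two pairs, N3-N4 and N9-N10.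

Which bonds form? Two, both between the molecules: C1-C2 and C11-C6. The carbon with the aryl group meets the carbon with the methyl group, and the two carbons with hydrogen meet each other.

What happens to the bonds already present? The triple bond C2-C6 becomes a double bond. In the azine ring, C1-N3, C1-N9, N4-C11 and N10-C11 each drop to a single bond, and N3-N4 and N9-N10 each rise to a double bond.

What is new in the product? C1 and C11 are now the bridgeheads of a bicycle, joined by three two-atom bridges. C1 bears the aryl group, N3, N9 and C2; C11 bears a hydrogen, N4, N10 and C6. On the new alkene bridge, C2 bears the methyl group and C6 a hydrogen.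

Geometries from B3LYP-D3(BJ)/def2-SVP; on them electronic energies in the gas phase, barriers from the separated molecules. At M06-2X/def2-TZVP this step's barrier is 17.4 kcal/mol, at ωB97M-V/def2-TZVP 17.3 kcal/mol: a move by -0.1 kcal/mol. Computed alike, 182 steps of its class show a median move of -0.2 kcal/mol; the middle eight tenths reach from -0.7 kcal/mol to +0.2 kcal/mol: this step lies inside that span. Little comes from the class's median move, -0.2 kcal/mol, so look to the allowance; take what M06-2X/def2-TZVP gives for the barrier of a next step computed alike, add the class's median, and the result estimates the ωB97M-V/def2-TZVP barrier within an allowance of 0.5 kcal/mol: no fewer than eight of ten counted steps lay within the allowance. With no median added, this step's two barriers, 17.4 kcal/mol and 17.3 kcal/mol, are 0.1 kcal/mol apart; with the median added the sum reads 17.2 kcal/mol and misses by 0.1 kcal/mol: within the allowance. This step belongs to the 182 steps counted.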